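In `O=[C:1]1[O:7][C@@H:4]2[CH:9]=[CH:10][C@@:8]1(C(F)(F)F)[C:5](c1cccs1)=[CH:11]2>>O=[C:1]=[O:7].FC(F)(F)[c:8]1[cH:10][cH:9][cH:4][cH:11][c:5]1-c1cccs1` two bonds have to break, C8-C1 and C4-O7, and no new pair of atoms is joined. The reactant is a cyclic ester: its carbonyl carbon C1 is joined to O7 and to C8, and O7 is joined in turn to C4. C4 and C8 are the two ends of three separate links between them. One link is C1 with O7, the second is the carbon-carbon double bond between C9 and C10, and the third is the carbon-carbon double bond between C11 and C5. C9 and C11 are the neighbours of C4, while C10 and C5 are the neighbours of C8. C4 carries a hydrogen. C8 has no hydrogen and carries a trifluoromethyl group. C5 carries a thiophene ring, joined through the ring carbon beside its sulfur, and C9, C10 and C11 each carry a hydrogen. When C1 and O7 leave the carbon skeleton, they depart as carbon dioxide, with C1 still bearing its carbonyl oxygen, and O7-C1 rises to a double bond. The carbons left behind, C4, C5, C8, C9, C10 and C11, make up a new benzene ring, in which C4 bears only its hydrogen outside the ring and C8 only its trifluoromethyl group.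

Of this reaction's class 30 reactions are computed by us and summarised on a card (the numbers of one class's reactions, counted together); each is, as drawn, a retro-Diels-Alder loss of carbon dioxide from the bicyclic adduct of a 2-pyrone and an alkyne; these reactions all start from the adduct of a 2-pyrone with one group at position 3, and a terminal alkyne; each holds 16 to 22 non-hydrogen atoms in all. The setting: electronic energy, ωB97M-V/def2-TZVP//B3LYP-D3(BJ)/def2-SVP, the gas phase; a barrier is measured from the minimum at the reactant end of the path. 18.9 kcal/mol is the card's median barrier, and 17.3 kcal/mol to 20.0 kcal/mol holds eight of ten of its barriers. As an estimate for a member left out, the median of the others has a mean absolute error of 0.7 kcal/mol; for 97% of the members it lies within two kcal/mol. For this reaction, left out of the count, the card says 18.9 kcal/mol. For this reaction the calculation gives a barrier of 18.8 kcal/mol. This barrier lies inside the span in which eight of ten of the card's barriers lie. The estimate missed by 0.1 kcal/mol, too high; that is smaller than the card's mean error of 0.7 kcal/mol. At the saddle point, for C8-C1 eight of ten of the card's reactions have 1.76 Å to 1.84 Å, the card estimates 1.79 Å, and the calculation gives 1.80 Å; for C4-O7 eight of ten of the card's reactions have 1.86 Å to 1.92 Å, the card estimates 1.90 Å, and the calculation gives 1.90 Å.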